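Student: What happens, bond by bond, when `C=C(/C=C\C)CN` falls apart into `C=N` and `C=C=CCC`?

Tutor: Let us begin with what the drawing shows. With labels the reactant is `C=[C:1](/[CH:6]=[CH:3]\C)[CH2:2][NH2:4]`. C1 is a carbon of a terminal double bond, and it carries two further groups. One is the methylene carbon C2, which bears the amino nitrogen N4, and N4 holds the hydrogen H4. The other is the alkene carbon C6, which is doubly bonded to C3, and C3 carries a methyl group. The unlabelled methylene group on C1 and the methyl group on C3 stay as they are drawn on both sides of the reaction.

Now compare with the products, `[NH:4]=[CH2:2]` and `C=[C:1]=[CH:6][CH2:3]C`. H4 leaves nitrogen and ends on carbon: N4-H4 breaks and C3-H4 forms. The link between the two fragments, C2-C1, breaks. The remaining three changes are changes of order. C2-N4 rises to a double bond, which gives the imine. C1-C6 rises to a double bond, so that C1 has a double bond on either side. C6-C3 drops to a single bond. If you walk round the atoms C1, C2, N4, H4, C3 and C6, you come back to where you began, and at the transition state the reacting atoms form a ring of six atoms.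

That leaves several questions open. Does the path run in one stage or in several? Where on it does the transition state lie? How far has H4 travelled between N4 and C3 at that place? How high is the climb?

Two conventions come before any number. On the measure of bonding, by bond order is meant the Wiberg bond order in the IAO basis. On the energies, barriers are counted from the minimum at the reactant end of the path; unless something else is named they are given in electronic energy, in the gas phase, at B3LYP-D3(BJ)/def2-SVP.

As for the shape of the route, the path has a single stage. Now let us follow it, and look at the middle of the stretch, keeping an eye on where H4 stands between its two partners and on how long the link between the fragments has become: 50% into the stretch of the path in which the bonds change, the electronic energy at B3LYP-D3(BJ)/def2-SVP in the gas phase stands at 56.1 kcal/mol above the minimum at the reactant end of the path; C3-H4 is 1.47 Å long (bond order 0.31), N4-H4 is 1.21 Å long (0.59), C2-C1 is 2.15 Å long (0.46).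

The next thing to ask is where the top of the path is. In the calculation, the transition state lies at 55% of the stretch of the path in which the bonds change, and judged by how far the bond changes have come, the transition state is central. For the hydrogen transfer itself, at the transition state, N4-H4 and C3-H4 are about equally far along.

And the height? The saddle point stands for a 58.1 kcal/mol barrier in electronic energy above the minimum at the reactant end of the path at B3LYP-D3(BJ)/def2-SVP in the gas phase. A single-point energy on the same geometries gives a 64.7 kcal/mol barrier in electronic energy above the minimum at the reactant end of the path at ωB97M-V/def2-TZVP//B3LYP-D3(BJ)/def2-SVP in the gas phase.

What remains is the product end of the stretch. Look there at whether the former H4 now belongs to C3, and at the distance between C2 and C1, the two atoms that once joined the fragments: 96% into the stretch of the path in which the bonds change, the electronic energy at B3LYP-D3(BJ)/def2-SVP in the gas phase stands at 42.4 kcal/mol above the minimum at the reactant end of the path; C3-H4 is 1.11 Å long (bond order 0.86), N4-H4 is 1.90 Å long (0.06), C2-C1 is 2.53 Å long (0.06).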